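Can a group that touches no reacting atom move the barrier of this ring closure at all? Take the nitro member as drawn: `O=[C:3]=[C:7](F)F.CC(C)([N+](=O)[O-])[C:6]#[CH:9]>>CC(C)([N+](=O)[O-])[C:6]1=[CH:9][C:3](=O)[C:7]1(F)F`. Here `O=[C:3]=[C:7](F)F` meets the alkyne `[CH:9]#[C:6]C(C)(C)[N+](=O)[O-]`. C7-C6 forms and C3-C9 forms, joining the two molecules at both ends. The product `CC(C)(C1=CC(=O)C1(F)F)[N+](=O)[O-]` carries a four-membered ring.

The isopropyl member differs in one group: its alkyne is `[CH:9]#[C:6]C(C)(C)C(C)C`, with the isopropyl group in the place of the nitro group. Either group stands on the carbon that also bears two methyl groups, and that carbon is joined to C6. C6 gains a bond, so the change sits next to a reacting atom and on no reacting atom itself.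

What has to be known? Does the barrier respond to the exchange, and in which direction? Does the exchange reach C7-C6, the bond at the carbon next to the group, or does it also reach C3-C9 at the other end of the alkyne? Does it shift the balance between them, or the end point of the step?

Unless something else is named, an energy here is an electronic energy at ωB97M-V/def2-TZVP on geometries from B3LYP-D3(BJ)/def2-SVP in the gas phase and a barrier is counted from the separated molecules. In the calculation, going from the nitro member to the isopropyl member lowers the barrier in electronic energy above the separated molecules at ωB97M-V/def2-TZVP//B3LYP-D3(BJ)/def2-SVP in the gas phase by 2.8 kcal/mol, from 7.5 kcal/mol to 4.7 kcal/mol.

A barrier is a single figure, though, and a sceptic wants to see what stands behind it. Each member's transition state has to be read bond by bond. By bond order is meant the Wiberg bond order in the IAO basis, at B3LYP-D3(BJ)/def2-SVP. How far along the path does each member stand at its saddle point? The transition state is early in both members.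

The group stands beside C6. The bond to ask about next is C7-C6, and then C3-C9. Has either of them come a different distance in one member than in the other? The two members are about the same in the mean share of their change in bond order that the two forming bonds have made, the share of its change in bond order that C7-C6 has made and the share of its change in bond order that C3-C9 has made, all at the transition state.

The comparison between members is done; inside each member the question stays open: which of the two new bonds has come further? Here the calculation finds that C3-C9 is further along than C7-C6 at the transition state of the nitro member, and that C3-C9 is further along than C7-C6 at the transition state of the isopropyl member.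

How evenly, then, do the two bonds change? The synchronicity at the transition state of the nitro member, 0.40, is larger than that at the transition state of the isopropyl member, 0.34.

Next comes the far end of the step, with the ring closed and the molecule relaxed: has the exchange reached that? The reaction energy in electronic energy between the separate, relaxed molecules of the two sides at ωB97M-V/def2-TZVP//B3LYP-D3(BJ)/def2-SVP in the gas phase for the nitro member, -75.0 kcal/mol, and that for the isopropyl member, -74.6 kcal/mol, are about the same.

One check remains, on how far the effect on the barrier hangs on the method of the energies. The barrier in electronic energy above the separated molecules at B3LYP-D3(BJ)/def2-SVP in the gas phase for the isopropyl member, -1.0 kcal/mol, is lower than that for the nitro member, 2.4 kcal/mol.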